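Stand with me at the reactant end of the path and look at the molecule as it is drawn: `N/[C:2]([N+:9]#[C:3][O-])=[CH:8]/O`. What is joined to what? C2 sits in the middle. It carries an amino group, it is double-bonded to C8, and it is single-bonded to N9. C8 carries a hydroxyl group and one hydrogen. N9 bears a formal positive charge and is drawn with a triple bond to C3, and C3 ends in an oxygen with a formal negative charge. So you have an open chain of four reacting atoms: C8, C2, N9, C3.

Now the product: `N[C:2]1=[N:9][C:3](=O)[CH:8]1O`. What is new? The chain's two ends are joined, so a ring of four atoms has closed. C8-C3 forms. C2-C8 drops to a single bond. C2-N9 rises to a double bond. The N9-C3 link is drawn triple in the reactant and single in the ring, and the oxygen on C3 is now a carbonyl oxygen. The formal charges are gone from the drawing.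

That gives you the questions to carry along the path. How high is the climb? Where on the path does the transition state lie? How long is C8-C3 at the points where you stop, and what is its bond order there?

Two conventions are needed for the walk. For the energies, unless something else is named, an energy here is an electronic energy at B3LYP-D3(BJ)/def2-SVP in the gas phase, and a barrier is counted from the minimum at the reactant end of the path. For the bonding, bond orders are Wiberg bond orders in the IAO basis and charges are IAO charges.

How many stages does the journey have? The calculation gives a plain answer: the path has a single stage. And where is the top? According to the calculation, the transition state comes at 41% of the stretch of the path in which the bonds change. You can also ask how that position looks when you go by the bonds themselves, and here judged by how far the bond changes have come, the transition state is central.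

How high is that top? The calculation gives a 37.6 kcal/mol barrier in electronic energy above the minimum at the reactant end of the path at B3LYP-D3(BJ)/def2-SVP in the gas phase. With energies taken again on the same geometries, it gives a 34.6 kcal/mol barrier in electronic energy above the minimum at the reactant end of the path at ωB97M-V/def2-TZVP//B3LYP-D3(BJ)/def2-SVP in the gas phase.

Now follow the ring-closing contact itself. Keep your eye on the two chain ends, C8 with its hydroxyl group and C3 with its oxygen. When does the bond between them pass the middle of its change? In the calculation, C8-C3 reaches half of its change at 47% of the stretch of the path in which the bonds change.

Stop close to that mark and take stock of the distance between the two carbons, the bond order and the energy: at 52% of the stretch of the path in which the bonds change the electronic energy at B3LYP-D3(BJ)/def2-SVP in the gas phase is 36.6 kcal/mol above the minimum at the reactant end of the path, with C8-C3 at 2.00 Å (bond order 0.50).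

What remains to look at? The same pair of atoms again, this time close to the product end of the stretch. Ask yourself what length and what bond order the ring bond has there, and where the energy stands. The calculation shows that at 95% of that stretch the energy is 21.5 kcal/mol, with C8-C3 at 1.68 Å (bond order 0.82).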